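`C[C:1]1=[C:2](c2ccoc2)[N:7](C)[C:3](=[O:8])[C:9]1=O`

Bonds to make and break, by label: none to make, N7-C3 and C3-C9 to break, in this reaction: `C[C:1]1=[C:2](c2ccoc2)[N:7](C)[C:3](=[O:8])[C:9]1=O>>C[C:1](/[C:2](c1ccoc1)=[N:7]/C)=[C:9]=O.[C-:3]#[O+:8]`. As drawn, from left to right, this step is a loss of carbon monoxide from a pyrrole-2,3-dione to an imidoylketene. Left side: a single molecule, a five-membered ring of four carbons and one nitrogen. N7 carries a methyl group and stands between C2 and C3. C3 is a carbonyl carbon with O8 on it, and its ring neighbour C9 is a second carbonyl carbon. C1 carries a methyl group and is double-bonded to C2, and C2 carries a furan ring, bound through its beta carbon. Right side: two separate molecules. One is the open-chain imidoylketene, with C9 as the ketene carbon, double-bonded to its oxygen and to C1. C9-C1 rises to a double bond, C1-C2 drops to a single bond, and N7-C2 rises to a double bond, which makes N7 the end of the chain. The other molecule is carbon monoxide, made up of C3 and O8 alone. C3-O8 rises to a triple bond, drawn with a formal negative charge on C3 and a formal positive charge on O8. The energies are electronic, in the gas phase; both levels are run on one set of geometries, from B3LYP-D3(BJ)/def2-SVP; each reaction energy is taken between the separate, relaxed molecules of the two sides. This step's reaction energy is 43.9 kcal/mol at B3LYP-D3(BJ)/def2-SVP and 34.5 kcal/mol at B3LYP-D3(BJ)/def2-TZVP: a shift of -9.4 kcal/mol. Among the 226 steps counted for this class, shifts run from -9.6 kcal/mol to -8.5 kcal/mol in eight cases of ten, with a median of -9.1 kcal/mol; this step is among those counted and lies inside that span. Given a further step of the class, take 9.1 kcal/mol off its reaction energy at B3LYP-D3(BJ)/def2-SVP to estimate the one at B3LYP-D3(BJ)/def2-TZVP, with a margin of 0.6 kcal/mol (how far that span reaches from its median); such a margin covers the move from one level to the other and says nothing of the error left at the second. For this step the rule yields 43.9 kcal/mol less 9.1 kcal/mol, that is 34.8 kcal/mol, where B3LYP-D3(BJ)/def2-TZVP gives 34.5 kcal/mol, 0.3 kcal/mol away, inside the margin.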